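`O=CC/[C:4]([CH2:7]C=O)=[O+:6]/[O-:3]`

C4 is the carbon of a carbonyl oxide: it is double-bonded to O6, which carries a positive formal charge, and O6 is bonded to the end oxygen O3, which carries a negative one. Next to C4 stands C7, a methylene carbon that holds H7 and a formyl group. The other substituent on C4 is a second methylene carbon with a formyl group of its own, and no bond to it changes as drawn. The chain C7, C4, O6, O3 therefore has H7 at one end and the negatively charged oxygen at the other.

The step as drawn is `O=CC/[C:4]([CH2:7]C=O)=[O+:6]/[O-:3]>>O=CC/[C:4](=[CH:7]\C=O)[O:6][OH:3]`. As drawn, from left to right, this step is a 1,4-shift of a hydrogen from the syn alkyl group of a carbonyl oxide to its end oxygen.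

On the right of the arrow, O3 holds the former H7 and both formal charges are gone. H7-C7 breaks and H7-O3 forms. Between these two ends of the chain, C7-C4 rises to a double bond and C4-O6 drops to a single bond. C7 keeps its formyl group, and O6 stays bonded to O3, which gives a hydroperoxide group on the new carbon-carbon double bond.

For the energies that come next, barriers are counted from the minimum at the reactant end of the path; unless something else is named they are given in electronic energy, in the gas phase, at B3LYP-D3(BJ)/def2-SVP. For the bonds, by bond order is meant the Wiberg bond order in the IAO basis, by charge the IAO charge. Take H7 and its two partners, C7 and O3. 25% into the stretch of the path in which the bonds change, the electronic energy at B3LYP-D3(BJ)/def2-SVP in the gas phase stands at 8.3 kcal/mol above the minimum at the reactant end of the path; H7-O3 is 1.54 Å long (bond order 0.21), H7-C7 is 1.21 Å long (0.66).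

Where does the transition state lie? The transition state comes at 34% of the stretch of the path in which the bonds change. Judged by how far the bond changes have come, the transition state is early. Its shape is s-cis, with the oxygen of the non-reacting carbonyl group on C7 on the same side of its bond to C7 as the forming double bond C7-C4.

How high is the barrier? The step has a barrier in electronic energy above the minimum at the reactant end of the path at B3LYP-D3(BJ)/def2-SVP in the gas phase that comes to 9.9 kcal/mol. Beside it stands a barrier in electronic energy above the minimum at the reactant end of the path at ωB97M-V/def2-TZVP//B3LYP-D3(BJ)/def2-SVP in the gas phase that comes to 10.7 kcal/mol. Along the path the bonds change in one stage.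

Past the transition state, how long are H7-O3 and H7-C7? 77% into the stretch of the path in which the bonds change, the electronic energy at B3LYP-D3(BJ)/def2-SVP in the gas phase stands at 10.1 kcal/mol below the minimum at the reactant end of the path; H7-O3 is 0.99 Å long (bond order 0.77), H7-C7 is 1.85 Å long (0.08). The point at 77% of that stretch is not the path's end: its energy stands 15.1 kcal/mol above the minimum at the product end of the path. The step comes with a reaction energy in electronic energy between the minima at the two ends of the path at B3LYP-D3(BJ)/def2-SVP in the gas phase that comes to -25.2 kcal/mol.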